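Trust nothing that the drawing cannot show, and begin with the drawing itself. At the reactant end of the path two separate molecules are present, and the whole step reads: `[N-:8]=[N+:9]=[O:1].CC(=O)OC[C:7]1=[CH:3]CCC1>>CC(=O)OC[C@:7]12CCC[C@H:3]1[N:8]=[N:9][O:1]2`.

As drawn, from left to right, this step is a 1,3-dipolar cycloaddition of nitrous oxide to an alkene.

Check the left side atom by atom. In nitrous oxide the chain runs N8, N9, O1: N8 is the terminal nitrogen and bears the formal negative charge, N9 is the central nitrogen and bears the formal positive charge, and O1 is the terminal oxygen, joined to N9 by a double bond. In the alkene a five-membered carbon ring holds the double bond C7-C3. C7 carries a methylene group, and that methylene carries the ester group on its oxygen. C3 carries one hydrogen.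

Now check the right side in the same way. O1 is bonded to C7 and N8 is bonded to C3, so two new bonds form, O1-C7 and N8-C3. The drawn product holds a second five-membered ring, running through O1, N9, N8, C3 and C7, and this ring shares the bond C7-C3 with the carbon ring.

By bond order is meant the Wiberg bond order in the IAO basis. As drawn, O1-N9 drops to a single bond, and C7-C3 drops to a single bond as well. Along the path the bonds change in one stage.

Energies come next, and each one is a computed value. Energies are given in electronic energy at B3LYP-D3(BJ)/def2-SVP in the gas phase, unless something else is named, and a barrier is counted from the complex of the two partners.

How long are O1-C7 and N8-C3 on the climb? In the calculation, 25% into the stretch of the path in which the bonds change, the electronic energy at B3LYP-D3(BJ)/def2-SVP in the gas phase stands at 21.5 kcal/mol above the complex of the two partners; O1-C7 is 2.29 Å long (bond order 0.15), N8-C3 is 2.20 Å long (0.22).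

Where does the transition state lie? By the calculation, the transition state lies at 41% of the stretch of the path in which the bonds change.

How high does it stand? The calculation finds a barrier in electronic energy above the complex of the two partners at B3LYP-D3(BJ)/def2-SVP in the gas phase that comes to 24.0 kcal/mol. Beside it stands a barrier in electronic energy above the complex of the two partners at ωB97M-V/def2-TZVP//B3LYP-D3(BJ)/def2-SVP in the gas phase that comes to 28.7 kcal/mol.

How much of the change in bond order is made at that saddle point? In the calculation, the two forming bonds have made 37% of their change in bond order at the transition state, on average: by that measure (under 40% early, over 60% late) it is early; where it lies on the way, in per cent of the stretch, is another measure.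

And on the far side of the saddle point, how long are O1-C7 and N8-C3? Along the computed path, 97% into the stretch of the path in which the bonds change, the electronic energy at B3LYP-D3(BJ)/def2-SVP in the gas phase stands at 3.6 kcal/mol below the complex of the two partners; O1-C7 is 1.59 Å long (bond order 0.82), N8-C3 is 1.52 Å long (0.94).

Careful: the point at 97% of that stretch is not the path's end: its energy stands 5.2 kcal/mol above the minimum at the product end of the path. The step comes out with a reaction energy of -8.8 kcal/mol in electronic energy between the minima at the two ends of the path at B3LYP-D3(BJ)/def2-SVP in the gas phase.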